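One bond has to break in `COC(=O)c1cccc([N:3]2[CH2:9][C:6]2(C#N)C#N)c1>>COC(=O)c1cccc([N+:3](=[CH2:9])[C-:6](C#N)C#N)c1`: C6-C9, the ring bond between the two carbons. No bond forms between atoms that were apart. N3-C9 rises to a double bond.

The step drawn here, read from left to right, is a ring opening of an aziridine to an azomethine ylide.

Take the left side atom by atom, the way you would check a drawing before ordering anything. The reactant has a three-membered ring. Its members are N3, C6 and C9. N3 is the ring nitrogen, and it carries an aryl ring with a methyl ester group on it. C9 is the ring methylene, with its two hydrogens. C6 carries both cyano groups and has no hydrogen.

Now the right side. N3 and C9 are joined by a double bond, and N3 carries a formal plus charge. C6 carries a formal minus charge, and it stays bonded to N3 and to both cyano groups. C6 and C9 are no longer bonded to each other, so the ring is gone and the atoms run in a line from C9 through N3 to C6. The aryl ring and the ester group are drawn alike on both sides. Both sides hold the same atoms, so this is one molecule rearranging, with no partner coming in and nothing leaving.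

A word on the numbers that follow. Unless something else is named, an energy here is an electronic energy at B3LYP-D3(BJ)/def2-SVP in the gas phase, and a barrier is counted from the minimum at the reactant end of the path. By bond order is meant the Wiberg bond order in the IAO basis.

The bond to watch is C6-C9. 2% into the stretch of the path in which the bonds change, the electronic energy at B3LYP-D3(BJ)/def2-SVP in the gas phase stands at 8.8 kcal/mol above the minimum at the reactant end of the path; C6-C9 is 1.59 Å long (bond order 0.86).

Where does the transition state lie? The transition state lies at 64% of the stretch of the path in which the bonds change.

How far has the bond change come at that point? Judged by how far the bond change has come at the transition state, 58% (under 40% early, over 60% late), the transition state is central; the per cent of the stretch says where it lies on the way, which is another measure. For the ring bond C6-C9, C6-C9 is half changed at 58% of the stretch of the path in which the bonds change. Along the path the bonds change in one stage.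

How high is the top of the path above the reactant end? The calculation gives a barrier of 24.7 kcal/mol in electronic energy above the minimum at the reactant end of the path at B3LYP-D3(BJ)/def2-SVP in the gas phase. Beside that number stands a barrier of 32.8 kcal/mol in electronic energy above the minimum at the reactant end of the path at ωB97M-V/def2-TZVP//B3LYP-D3(BJ)/def2-SVP in the gas phase.

Look at C6-C9 once more. 64% into the stretch of the path in which the bonds change, the electronic energy at B3LYP-D3(BJ)/def2-SVP in the gas phase stands at 24.7 kcal/mol above the minimum at the reactant end of the path; C6-C9 is 2.01 Å long (bond order 0.51).

At 64% of that stretch the path is not yet at its end: the energy there lies 25.5 kcal/mol above the minimum at the product end of the path. The calculation gives a reaction energy in electronic energy between the minima at the two ends of the path at B3LYP-D3(BJ)/def2-SVP in the gas phase that comes to -0.8 kcal/mol. On the same geometries the more reliable ωB97M-V/def2-TZVP gives this step a reaction energy of +7.3 kcal/mol. In electronic energy the step is therefore uphill, not downhill.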